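Look at what sits on the atoms that react in `C[C:6]#[N+:8][CH-:1][C:9](C(F)(F)F)=[CH2:4]>>C[C:6]1=[N:8][CH:1]=[C:9](C(F)(F)F)[CH2:4]1`. C6 carries a methyl group and a triple bond to N8, and N8 has the positive formal charge. What is next along the chain? C1, with one hydrogen and the negative formal charge. Then comes C9, which bears the trifluoromethyl group and a double bond to C4, a methylene end. As drawn, from left to right, this step is a 1,5-electrocyclisation of a C-vinyl nitrile ylide.

What must change? The new bond is C6-C4. C1-C9 rises to a double bond, and C9-C4 drops to a single bond. C6-N8 is drawn triple on the left and double on the right. The product is a five-membered ring, with the methyl group and the trifluoromethyl group still in place on it.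

So you have two questions to keep apart. How high is the barrier to this closure, and what does that figure depend on? Start with the convention for what comes next: energies are given in electronic energy at ωB97M-V/def2-TZVP//B3LYP-D3(BJ)/def2-SVP in the gas phase, unless something else is named, and a barrier is counted from the reactant at its lowest located minimum. On that basis, the closure has a barrier of 10.2 kcal/mol in electronic energy above the reactant at its lowest located minimum at ωB97M-V/def2-TZVP//B3LYP-D3(BJ)/def2-SVP in the gas phase.

From where do you count? One molecule reacts here, so the count begins on that molecule. The path also has a minimum of its own at its reactant end, and that is a starting point too. From there, the calculation has a barrier of 10.6 kcal/mol in electronic energy above the minimum at the reactant end of the path at ωB97M-V/def2-TZVP//B3LYP-D3(BJ)/def2-SVP in the gas phase.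

Now keep the structures and change the method. What do you see? Keeping the structures of the saddle point and of the minima on both sides as B3LYP-D3(BJ)/def2-SVP gave them, the barrier in electronic energy above the reactant at its lowest located minimum in the gas phase is 13.6 kcal/mol at B3LYP-D3(BJ)/def2-SVP, 12.4 kcal/mol at B3LYP-D3(BJ)/6-31G(d), 13.3 kcal/mol at M06-2X/def2-TZVP and 10.2 kcal/mol at ωB97M-V/def2-TZVP. Take the shifts one at a time, beginning with the smaller basis set. In electronic energy in the gas phase, the change from B3LYP-D3(BJ)/def2-SVP to B3LYP-D3(BJ)/6-31G(d)//B3LYP-D3(BJ)/def2-SVP lowers the barrier, counted from the reactant at its lowest located minimum, by 1.2 kcal/mol. Next, look at the other functional. In electronic energy in the gas phase, the change from B3LYP-D3(BJ)/def2-SVP to M06-2X/def2-TZVP//B3LYP-D3(BJ)/def2-SVP moves the barrier, counted from the reactant at its lowest located minimum, by 0.3 kcal/mol, which counts as about the same.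

Where does the step lead? The ring closure has a reaction energy in electronic energy between the minima at the two ends of the path at ωB97M-V/def2-TZVP//B3LYP-D3(BJ)/def2-SVP in the gas phase that comes to -51.9 kcal/mol. The calculation also finds a reaction energy in electronic energy between the minima at the two ends of the path at B3LYP-D3(BJ)/def2-SVP in the gas phase that comes to -42.8 kcal/mol.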